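On one side stands the azide `[N-:1]=[N+:2]=[N:4]c1c(F)c(F)c(F)c(F)c1F`. Its chain of three nitrogens runs N4, N2, N1, and N4 carries a benzene ring that bears five fluorine atoms. As drawn, N2 has the formal positive charge and N1, at the open end of the chain, the formal negative charge. On the other side stands the alkene `[CH2:5]=[C:6](C)C`. Its double bond joins C5, a methylene end with two hydrogens, to C6, which bears two methyl groups and no hydrogen.

The product `C[C:6]1(C)[CH2:5][N:1]=[N:2][N:4]1c1c(F)c(F)c(F)c(F)c1F` tells which atoms meet. N1 is bonded to C5 and N4 to C6, so a ring of five atoms has closed, running C6, N4, N2, N1, C5 and back to C6. Two bonds form, N4-C6 and N1-C5. N4-N2 drops to a single bond, and C6-C5 drops to a single bond. The fluorinated benzene ring stays on N4, and the two methyl groups stay on C6.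

The drawn structures say which atoms end up bonded. They leave open what the path between them looks like, and that takes two conventions. By bond order is meant the Wiberg bond order in the IAO basis, by charge the IAO charge. What follows is electronic energy at B3LYP-D3(BJ)/def2-SVP in the gas phase wherever nothing else is named, with each barrier counted from the complex of the two partners.

What is there to look at on the path? The pair of gaps that become the new bonds, N1-C5 and N4-C6, is what to watch, with the energy beside them. 23% into the stretch of the path in which the bonds change, the electronic energy at B3LYP-D3(BJ)/def2-SVP in the gas phase stands at 16.9 kcal/mol above the complex of the two partners; N4-C6 is 2.43 Å long (bond order 0.12), N1-C5 is 2.26 Å long (0.21).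

Where on this stretch does the top of the pass lie? The transition state comes at 41% of the stretch of the path in which the bonds change, and judged by how far the bond changes have come, the transition state is early.

How high is that pass? The calculation finds a barrier in electronic energy above the complex of the two partners at B3LYP-D3(BJ)/def2-SVP in the gas phase that comes to 19.1 kcal/mol. Beside it stands a barrier in electronic energy above the complex of the two partners at ωB97M-V/def2-TZVP//B3LYP-D3(BJ)/def2-SVP in the gas phase that comes to 23.8 kcal/mol.

Do the two new bonds change together, or one after the other? The saddle point is the place to compare them. At the transition state, N1-C5 is further along than N4-C6. Along the stretch as a whole, N1-C5 is half changed at 46% of the stretch of the path in which the bonds change, and N4-C6 is half changed at 62% of that stretch.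

Does the path come to rest anywhere at an intermediate between the two partners and the ring? The path has a single stage.

What remains is the product end of the stretch, where the same two gaps belong to the ring of five atoms. 97% into the stretch of the path in which the bonds change, the electronic energy at B3LYP-D3(BJ)/def2-SVP in the gas phase stands at 6.4 kcal/mol below the complex of the two partners; N4-C6 is 1.68 Å long (bond order 0.82), N1-C5 is 1.49 Å long (0.98).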